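The molecule on the left of `C1COC([C@@H:6]2[N:2]=[CH:9][CH2:7]2)O1>>C1COC(/[CH:6]=[N:2]\[CH:9]=[CH2:7])O1` holds a four-membered ring of three carbons and one nitrogen, and a five-membered ring of three carbons and two oxygens. The five-membered ring is attached to C6 through the carbon that stands between its two oxygens, so C6 bears that substituent and one hydrogen besides its ring bonds to N2 and C7. C7 is a methylene group joining C6 to C9. C9 bears one hydrogen and is joined to N2 by the double bond of the ring, and N2 carries no substituent. On the right, the four-membered ring is gone: C6 and N2 are joined by a double bond, N2 by a single bond to C9, and C9 by a double bond to C7, while the oxygen-bearing ring stays on C6.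

The step drawn here, read from left to right, is a four-electron ring opening of a 1-azetine. Read as changes of bond, C7-C6 breaks, N2-C6 rises to a double bond, C7-C9 rises to a double bond, and C9-N2 drops to a single bond.

The drawing gives no height for the path between the two structures. How high is the saddle point that separates the ring from the open chain? How far does that figure move when the geometries stay and the energy is taken at another level of theory? And where does the step end, relative to where it began?

To fix terms, what follows is electronic energy at ωB97M-V/def2-TZVP on geometries from B3LYP-D3(BJ)/def2-SVP in the gas phase wherever nothing else is named, with each barrier counted from the reactant at its lowest located minimum. The calculation assigns this ring opening a 38.1 kcal/mol barrier in electronic energy above the reactant at its lowest located minimum at ωB97M-V/def2-TZVP//B3LYP-D3(BJ)/def2-SVP in the gas phase.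

One saddle point, however, carries several correct numbers. The barrier in electronic energy above the reactant at its lowest located minimum in the gas phase, always with the saddle point and the minima on both sides as optimised at B3LYP-D3(BJ)/def2-SVP, comes to 35.7 kcal/mol at B3LYP-D3(BJ)/def2-SVP, 36.9 kcal/mol at PBE0-D3(BJ)/def2-TZVP, 39.6 kcal/mol at ωB97X-D/6-311+G(d,p), 41.1 kcal/mol at ωB97X-D/def2-SVP and 38.1 kcal/mol at ωB97M-V/def2-TZVP.

The level that produced the geometries can also serve as the reference for these figures. Set against B3LYP-D3(BJ)/def2-SVP, PBE0-D3(BJ)/def2-TZVP//B3LYP-D3(BJ)/def2-SVP raises the barrier, counted from the reactant at its lowest located minimum, by 1.2 kcal/mol, both in electronic energy in the gas phase. Next, set against B3LYP-D3(BJ)/def2-SVP, ωB97X-D/6-311+G(d,p)//B3LYP-D3(BJ)/def2-SVP raises the barrier, counted from the reactant at its lowest located minimum, by 3.9 kcal/mol, both in electronic energy in the gas phase. Finally, set against B3LYP-D3(BJ)/def2-SVP, ωB97X-D/def2-SVP//B3LYP-D3(BJ)/def2-SVP raises the barrier, counted from the reactant at its lowest located minimum, by 5.5 kcal/mol, both in electronic energy in the gas phase.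

Beyond the saddle point lies the open chain `[CH2:7]=[CH:9]/[N:2]=[CH:6]\C1OCCO1`, an unbranched run of C6, N2, C9 and C7 with the oxygen-bearing ring still on C6. The step has a reaction energy of -0.7 kcal/mol in electronic energy between the minima at the two ends of the path at ωB97M-V/def2-TZVP//B3LYP-D3(BJ)/def2-SVP in the gas phase. The step also has a reaction energy of -5.6 kcal/mol in electronic energy between the minima at the two ends of the path at B3LYP-D3(BJ)/def2-SVP in the gas phase.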